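Student: For `C=C/[C:2](OC(C)C)=[CH:1]\[CH:9]=[CH:5]/[CH3:6]>>C=C[C@H:2](OC(C)C)/[CH:1]=[CH:9]\[CH:5]=[CH2:6]`, how high is the barrier, and where does the hydrogen stand at the transition state?

Tutor: The forecaster pictured H6 leaving the methyl carbon C6 and arriving at C2 with the double bonds walking along the chain. The step drawn here, read from left to right, is a [1,5]-sigmatropic hydrogen shift. Read the drawing atom by atom. The chain runs C6, C5, C9, C1, C2, and H6 sits on C6 at one end. C2 at the other end carries the isopropoxy group and a vinyl group, and it has no hydrogen yet. On the product side the former H6 is bonded to C2, C1-C9 and C5-C6 are drawn double, and C1-C2 and C5-C9 are drawn single.

The forecaster reasoned that breaking and forming would be tightly coupled. It expected the barrier to carry two costs: the chain would have to fold, and a strong carbon-hydrogen bond would have to stretch while the new one was still forming. The forecaster reasoned that the isopropoxy group would be a lone-pair donor on the receiving carbon and that it should lower the barrier modestly. It also thought that the product would have less conjugation than the reactant, and that this should bias the transition state mildly toward the product side. Even so, the forecaster expected a central transition state. Both distances from the hydrogen to carbon should be nearly equal, it concluded.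

Now for the energies. From here on, unless the sentence names something else, read every energy as free energy (low modes after Grimme, 1 M) at ωB97M-V/def2-TZVP on geometries from B3LYP-D3(BJ)/def2-SVP in the gas phase and every barrier as measured from the reactant at its lowest located minimum. The step itself carries a reaction energy that comes to 9.5 kcal/mol between the reactant and the product, each at its lowest located minimum, in free energy (low modes after Grimme, 1 M) at ωB97M-V/def2-TZVP//B3LYP-D3(BJ)/def2-SVP in the gas phase. The climb to the transition state comes out as a barrier of 41.6 kcal/mol above the reactant at its lowest located minimum, in free energy (low modes after Grimme, 1 M) at ωB97M-V/def2-TZVP//B3LYP-D3(BJ)/def2-SVP in the gas phase. The blind forecast of 35.0 kcal/mol for the barrier in free energy (low modes after Grimme, 1 M) above the reactant at its lowest located minimum at ωB97M-V/def2-TZVP//B3LYP-D3(BJ)/def2-SVP in the gas phase was 6.6 kcal/mol too low.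

Next, the hydrogen and its two carbons. The calculation has the saddle point with a single imaginary frequency of 1497i cm-1. Of the stretching of the two forming and breaking bonds in the imaginary mode, H6-C2 makes up 52%. H6 starts out on C6 with H6-C6 at 1.10 Å at the reactant end of the path. The optimised structure then has H6-C6 at 1.44 Å at the transition state. The forecast of 1.40 Å for H6-C6 was 0.04 Å too short, which counts as a hit.

On the receiving side, the finished bond has H6-C2 at 1.11 Å at the product end of the path, and the optimised structure has H6-C2 at 1.45 Å at the transition state. The forecast of 1.42 Å for H6-C2 was 0.03 Å too short, which counts as a hit. H6-C2 at the transition state, 1.45 Å, and H6-C6, 1.44 Å, are about the same.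

Distances are one view of the saddle point, and electron sharing is another. The charges are IAO charges and the bond orders are of Wiberg's kind, in the IAO basis, at B3LYP-D3(BJ)/def2-SVP. The two bonds to the hydrogen show an H6-C2 bond order of 0.44 at the transition state and an H6-C6 bond order of 0.45. Along the chain the calculation has a C6-C5 bond order of 1.44 and a C9-C1 bond order of 1.55. The remaining two chain bonds come to a C5-C9 bond order of 1.37 and a C1-C2 bond order of 1.22.

Look at the atoms as well. The receiving carbon shows 0.20 e on C2 at the reactant end of the path beside 0.13 e on C2 at the transition state. For the methyl carbon the pair is -0.38 e on C6 at the reactant end of the path beside -0.33 e on C6 at the transition state. The migrating atom has 0.14 e on H6 at the reactant end of the path beside 0.12 e on H6 at the transition state.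

That leaves the question of where on the path the saddle point lies. H6-C2 stands at 48% of its change in bond order, and H6-C6 stands at 53% of its change in bond order. On average the two forming and breaking bonds stand at 51% of their change in bond order, with a synchronicity of 0.95 at the transition state. Along the path the bonds change in one stage, and along the path H6-C6 and H6-C2 change together. The blind forecast that the transition state would be central holds: this is a central transition state.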